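`Clc1cc(-c2ccc(s2)C(c2c(Cl)c[c:6]c(c2F)OC[CH:8]=[CH2:9])=O)cc(Cl)c1O`

C6 is the ring carbon with the open valence. One of its ring neighbours carries a hydrogen, and the other carries the oxygen of the allyloxy group, whose methylene is bonded to C8. C8 is the internal carbon of the double bond, and C9 is its terminal methylene. The same ring also bears a fluorine, a chlorine and an aroyl group. The reaction as drawn is `Clc1cc(-c2ccc(s2)C(c2c(Cl)c[c:6]c(c2F)OC[CH:8]=[CH2:9])=O)cc(Cl)c1O>>O1c2c(F)c(c(c[c:6]2[C@H:8]([CH2:9])C1)Cl)C(=O)c1ccc(s1)-c1cc(c(O)c(Cl)c1)Cl`. What happens here is an attack of an aryl radical on an allyl group that closes a five-membered ring. The new bond C8-C6 forms, and C9-C8 falls to a single bond. In the product, C9 is a methylene end with the unpaired electron.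

The forecaster reasoned that an aryl radical should be very reactive because its unpaired electron would not be delocalised into the ring. It reasoned that trading an alkene pi bond for a strong carbon-carbon bond should release much energy, so the transition state should be early. The short tether should hold the alkene near the radical centre. The forecaster thought the aroyl group and the halogens should make the radical slightly more electrophilic. The forecaster expected the main costs to be imperfect orbital alignment and the freezing of rotors. The forecaster reasoned that an early transition state should leave the forming bond long, though the tight ring geometry should keep it from being very long.

The optimised structure has C8-C6 of length 2.32 Å in the transition structure and C9-C8 measuring 1.34 Å in the transition structure. The guess of 2.27 Å for C8-C6 came out 0.05 Å too short. For the two flanking structures, the computation gives C9-C8 of length 1.32 Å at the path's reactant end, C9-C8 measuring 1.48 Å in the path's last minimum and C8-C6 measuring 1.52 Å at the product end.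

Now the energies. The origin of both geometries and energies is OrbMol v2, which is a neural network potential. Barriers start from the path's first minimum, as gas-phase free energy (1 atm, 298 K, Grimme's treatment of low modes). The calculation gives the step a 2.4 kcal/mol barrier. The blind guess of 6.0 kcal/mol for the barrier came out 3.6 kcal/mol too high. The step carries a reaction energy of -33.5 kcal/mol, from start to end of the path. The path began from a single initial conformer. The potential approximates ωB97M-V with def2-TZVPD.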